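In `F/[CH:5]=[CH:4]/[CH2:1][Si:3](F)(F)F` the silicon atom Si3 carries three fluorines and one carbon, the methylene carbon C1, which bears two hydrogens. C1 is joined to C4, a carbon with one hydrogen, and C4 is double-bonded to C5, which carries one fluorine and one hydrogen. Across this double bond the fluorine on C5 and the methylene carbon C1 stand trans to each other. The reacting carbons C1 and C5 are both attached to C4. The trifluorosilyl group moves from one end of this three-carbon chain to the other: the new bond Si3-C5 forms and Si3-C1 breaks. In the same step C4-C5 drops to a single bond and C1-C4 rises to a double bond. In the product `F[C@H:5]([CH:4]=[CH2:1])[Si:3](F)(F)F`, C1 is a terminal methylene carbon, and C5 holds four different groups: silicon, fluorine, hydrogen and C4. The numbers of 34 reactions of our own computing, each, as drawn, a 1,3-silyl shift of an allylsilane, stand together on a card (a summary in numbers, counted over reactions of one class) of this reaction's class; without exception they start from an allylsilane with an (E) group at position 3 and three fluorines on silicon. Electronic energies throughout, at ωB97M-V/def2-TZVP//B3LYP-D3(BJ)/def2-SVP in the gas phase; barriers are measured from the minimum at the reactant end of the path. 47.0 kcal/mol is the card's median barrier, and 44.6 kcal/mol to 50.2 kcal/mol holds eight of ten of its barriers. With each member left out in turn, the median of the others misses its barrier by 1.5 kcal/mol on the mean and comes within two kcal/mol for 71% of them. Estimated from the other members alone, this reaction's barrier is 47.0 kcal/mol. 53.2 kcal/mol is the barrier from this reaction's own calculation. Of the card's barriers eight in ten fill a range, and this one lies over its upper end. The estimate came out 6.2 kcal/mol too low, a miss larger than the card's mean error of 1.5 kcal/mol. At the saddle point, eight of ten of the card's reactions show Si3-C5 at 2.14 Å to 2.20 Å; estimate 2.18 Å, calculation 2.14 Å; eight of ten of the card's reactions show Si3-C1 at 2.15 Å to 2.23 Å; estimate 2.21 Å, calculation 2.19 Å.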